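Start with the alkene. In `C=CCN1C(=O)[CH:4]=[CH:6]C1=O` the two reacting carbons, C4 and C6, make up the ring double bond of a five-membered imide, and each of them carries one hydrogen and sits directly next to a carbonyl group. The ring nitrogen bears an allyl group, whose own terminal double bond takes no part in this step. The other molecule, `[N-:8]=[N+:1]=[O:7]`, is a chain of three atoms: the terminal nitrogen N8 is drawn with a negative charge, the central nitrogen N1 with a positive one, and O7 closes the chain at the far end.

The product `C=CCN1C(=O)[C@H:4]2[O:7][N:1]=[N:8][C@H:6]2C1=O` tells which ends meet. O7-C4 forms and N8-C6 forms, so a new five-membered ring is fused onto the imide ring. As drawn, O7-N1 drops to a single bond and C4-C6 drops to a single bond, while N1 and N8 keep a double bond between them. At the saddle point the reacting atoms O7, N1, N8, C6 and C4 form a ring of five atoms.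

How high is the climb to that saddle point, and what does the product give back? For the convention of the energies, barriers are counted from the separated molecules; unless something else is named they are given in electronic energy, in the gas phase, at B3LYP-D3(BJ)/def2-SVP. The structures of the saddle point and of the minima on both sides were optimised there, and every other level named below is a single point on those structures. On its own structures the geometry's level yields a 24.4 kcal/mol barrier in electronic energy above the separated molecules at B3LYP-D3(BJ)/def2-SVP in the gas phase. For the whole step the same treatment has a reaction energy of -3.6 kcal/mol in electronic energy between the separate, relaxed molecules of the two sides at B3LYP-D3(BJ)/def2-SVP in the gas phase.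

What does the next level say of the same structures? The single points return a 26.9 kcal/mol barrier in electronic energy above the separated molecules at M06-2X/6-31G(d)//B3LYP-D3(BJ)/def2-SVP in the gas phase. Set against the geometry's own level, in electronic energy in the gas phase, the change from B3LYP-D3(BJ)/def2-SVP to M06-2X/6-31G(d)//B3LYP-D3(BJ)/def2-SVP raises the barrier, counted from the separated molecules, by 2.4 kcal/mol. Across the step the computed result is a reaction energy of -12.9 kcal/mol in electronic energy between the separate, relaxed molecules of the two sides at M06-2X/6-31G(d)//B3LYP-D3(BJ)/def2-SVP in the gas phase.

And the third level? Here the calculation finds a 26.8 kcal/mol barrier in electronic energy above the separated molecules at PBE0-D3(BJ)/def2-TZVP//B3LYP-D3(BJ)/def2-SVP in the gas phase. For the step as a whole it comes to a reaction energy of -6.4 kcal/mol in electronic energy between the separate, relaxed molecules of the two sides at PBE0-D3(BJ)/def2-TZVP//B3LYP-D3(BJ)/def2-SVP in the gas phase. As for the shift, in electronic energy in the gas phase, the change from B3LYP-D3(BJ)/def2-SVP to PBE0-D3(BJ)/def2-TZVP//B3LYP-D3(BJ)/def2-SVP raises the barrier, counted from the separated molecules, by 2.3 kcal/mol.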